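Which groups sit on the reacting atoms of `COc1ccc([CH:6]=[N+:2]=[N-:7])cc1.N#CC[C:1]#[CH:9]>>COc1ccc([C@@H:6]2[N:2]=[N:7][CH:9]=[C:1]2CC#N)cc1`?

The step drawn here, read from left to right, is a 1,3-dipolar cycloaddition of a diazo compound to an alkyne.

On the diazo side, C6 carries one hydrogen and a benzene ring, and that ring has a methoxy group para to C6. C6 is double-bonded to N2, the central nitrogen of the diazo group, which bears the formal plus charge. N7, the end nitrogen, bears the formal minus charge.

What stands on the alkyne? C9 is its terminal carbon and carries one hydrogen. C1 is its internal carbon and carries a methylene group, and that methylene group carries a cyano group.

Which new bonds does the drawing ask for? Two bonds form: C6-C1 joins the diazo carbon to the internal alkyne carbon, and N7-C9 joins the end nitrogen to the terminal alkyne carbon.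

What becomes of the bonds that were already there? C6-N2 drops to a single bond. C1-C9, a triple bond in the alkyne, is a double bond in the product.

What does the product look like? It is a five-membered ring of C6, N2, N7, C9 and C1, and neither nitrogen bears a formal charge any more. C6 now has four different neighbours, namely its hydrogen, the methoxy-bearing benzene ring, N2 and C1, and the product is drawn with one configuration at this stereocentre.

Each barrier stands above the separated molecules; the geometries are those optimised in the gas phase, and a solvent model enters by single-point energies on them; every barrier here is an electronic energy at B3LYP-D3(BJ)/def2-SVP.

The barrier of this step is 8.1 kcal/mol in the gas phase, 10.0 kcal/mol in a conductor-like polarizable continuum model of toluene; that makes a shift of +1.9 kcal/mol.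

With 739 steps of this class counted, the barrier shifts by a median of +1.0 kcal/mol, in eight of ten steps by +0.1 kcal/mol to +1.7 kcal/mol; this step is one of the counted; it lies above that span.

Where a further step of this class comes in, add 1.0 kcal/mol to its barrier in the gas phase to estimate the one in the conductor-like model of toluene; the margin on that is 0.9 kcal/mol, the span's greatest distance from the median; the margin tells how well the one medium's barrier can stand in for the other's, nothing on the continuum model's accuracy; more than half of the median shift is margin here (0.9 kcal/mol of 1.0 kcal/mol): the direction carries to a further step, the size much less so.

With this step's own numbers the rule reads 8.1 kcal/mol plus 1.0 kcal/mol, or 9.1 kcal/mol; the barrier computed in the conductor-like model of toluene is 10.0 kcal/mol; the gap, 0.9 kcal/mol, lies inside the margin; had nothing been added, 1.9 kcal/mol would lie between the two; the margin goes by the span's longer side, so a step past the end that lies nearer the median may still be inside it.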